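`C[Si](C)(C)[C:7]1=[C:4](Cl)[CH2:8][N:9]=[N:1][CH2:5]1>>C[Si](C)(C)[C:7]([C:4](Cl)=[CH2:8])=[CH2:5].[N:9]#[N:1]`

`CC(C)O[C:7]1=[C:4](Cl)[CH2:8][N:9]=[N:1][CH2:5]1>>CC(C)O[C:7]([C:4](Cl)=[CH2:8])=[CH2:5].[N:9]#[N:1]`

The pair shown is made of two reactions of a single class: from left to right as drawn, a retro-Diels-Alder loss of dinitrogen from a 3,6-dihydropyridazine to a diene each time.

The single change between the two structures is the group on C7: the trimethylsilyl member carries a trimethylsilyl group there, bound through silicon, and the isopropoxy member carries an isopropoxy group, bound through oxygen. On the left-hand side of each reaction stands one molecule, a six-membered ring with two neighbouring nitrogens. The ring runs from C7 through C4, C8, N9, N1 and C5 and closes back on C7. On the right-hand side stand two molecules, an open-chain diene and dinitrogen. In both reactions C8-N9 and C5-N1 are gone, so the ring is open and the two nitrogens have left the carbon skeleton. N1-N9 rises to a triple bond. C8-C4 and C7-C5 each rise to a double bond, and C4-C7 drops to a single bond, so the diene runs C8, C4, C7, C5. The changed group sits on an atom whose bonds change: on the left-hand side C7 holds it as a ring atom, on the right-hand side as an inner carbon of the diene. On both sides C7 is next to C5, the carbon that loses its bond to N1.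

Gas phase and electronic energy are common to the four reaction energies; lower means further towards the negative; at 1.0 kcal/mol or less apart, two reaction energies are too close to call; structures are not part of the comparison: reactants and products are those optimised at B3LYP-D3(BJ)/def2-SVP for both levels; one definition serves both members: right-hand side less left-hand side, taken between the separate, relaxed molecules of the two sides.

The trimethylsilyl member has a reaction energy of -27.6 kcal/mol at B3LYP-D3(BJ)/def2-SVP, the isopropoxy member one of -34.0 kcal/mol: a difference of 6.4 kcal/mol, and the isopropoxy member lies lower.

The trimethylsilyl member's reaction energy at B3LYP-D3(BJ)/def2-TZVP amounts to -33.7 kcal/mol, the isopropoxy member's to -40.1 kcal/mol: a difference of 6.4 kcal/mol, and the isopropoxy member lies lower.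

The isopropoxy member's reaction energy less the trimethylsilyl member's equals the energy of an exchange on paper, in which the isopropoxy member's reaction runs forwards and the trimethylsilyl member's backwards.

From B3LYP-D3(BJ)/def2-SVP to B3LYP-D3(BJ)/def2-TZVP, -6.1 kcal/mol is the shift of the trimethylsilyl member's reaction energy and -6.1 kcal/mol that of the isopropoxy member's; the difference is -6.4 kcal/mol both times: unchanged to the tenth.

The count for this class covers 315 pairs built from 253 reactions: a reaction energy shifts by 6.1 kcal/mol in the median, a difference by 0.3 kcal/mol (sizes only); eight in ten differences change by 0.7 kcal/mol at most; a lower member can be named at B3LYP-D3(BJ)/def2-SVP in 240 pairs: at B3LYP-D3(BJ)/def2-TZVP the same member is lower in 224, the other in none, and the call is too close in 16; this pair is part of that count.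

For one more pair from the class, the difference at B3LYP-D3(BJ)/def2-TZVP can be put equal to the one at B3LYP-D3(BJ)/def2-SVP, a rule that is off by 0.7 kcal/mol or less eight times out of ten; of the 240 ranked pairs the ranking survives in 224; single reaction energies are shifted at least twice as much, 6.1 kcal/mol against 0.3 kcal/mol in the median; agreement between the two settings is counted; the accuracy of either level is a separate matter.

In this pair the difference is the same to the tenth at both settings, within the rule's 0.7 kcal/mol; at B3LYP-D3(BJ)/def2-SVP as at B3LYP-D3(BJ)/def2-TZVP, the lower reaction energy belongs to the isopropoxy member.

How often such an estimate holds was counted on some computed cases of the class; for further cases it may hold less often.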